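What could the forecaster see? Only the drawn structures, the list of bonds that change, the level and the medium. No energy, no length, no bond order. I start from the same place.

The whole step is `C[C:5]1=[CH:4]C[CH:1]=[CH:3]1.N#C[CH:2]=[CH2:8]>>C[C:5]1=[CH:3][C@@H:1]2C[C@H:4]1[C@@H:2](C#N)[CH2:8]2`. I name the players at once: partner A is `C[C:5]1=[CH:4]C[CH:1]=[CH:3]1`, which bears C1, C3, C4 and C5, and partner B is `[CH2:8]=[CH:2]C#N`, which bears C2 and C8. Partner A is a five-membered ring with two double bonds and a methyl group on C5. Partner B is an alkene with a cyano group on C2 and a plain methylene end at C8. I read off the changes. C4-C2 forms. C1-C8 forms. C4-C5 drops to a single bond, and C3-C1 drops to a single bond. C2-C8 drops to a single bond. C5-C3 rises to a double bond. The reacting atoms close a ring of six at the saddle point, and the path here is the exo one.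

Now the reasoning from the structures alone. The forecaster reasoned that the ring already fixes the diene in a cisoid shape, so that no conformational price would have to be paid. It reasoned that the methyl group should help the barrier slightly by general donation. It thought that the exo arrangement should cost something against the alternative. The forecaster concluded that the barrier should come out neither tiny nor forbidding. On the lengths, the forecaster argued that the cyano group should make C8 the more electrophilic end of the alkene. It therefore expected the contact C1-C8 to be the tighter of the two and C4-C2 to be the more open one. On the position, the forecaster assumed a strongly exothermic reaction and expected an early saddle point for that reason.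

I go to the calculation, geometry first. I look at the bond to the carbon that bears the cyano group. The optimised saddle point has C4-C2 at 2.37 Å at the transition state. The forecast of 2.40 Å for C4-C2 is 0.03 Å longer than the calculated value and counts as a hit. I commit to that and move to the methylene end. There I find C1-C8 at 2.11 Å. On this second distance, the forecast of 2.15 Å for C1-C8 is 0.04 Å longer than the calculated value and counts as a hit. For scale I note where these bonds finish: the path ends with C4-C2 at 1.58 Å at the product end of the path and C1-C8 at 1.56 Å.

Next question: how far have the bonds come? I need a convention for that: charges are IAO charges and bond orders are Wiberg bond orders in the IAO basis, at B3LYP-D3(BJ)/def2-SVP. With it in hand, C4-C2 stands at 30% of its change in bond order at the transition state, and C1-C8 stands at 45% of its change in bond order. One figure for the pair: on average the two forming bonds stand at 38% of their change in bond order. As to where the saddle point lies, the blind forecast that the transition state would be early holds: the transition state is early. I also note that along the path the bonds change in one stage, with a synchronicity of 0.81 at the transition state.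

What moves between the partners? I check the charge flow: partner A has given up 0.16 e of charge at the transition state. The orbital gaps stand beside this: the gap from the HOMO of partner B to the LUMO of partner A at B3LYP-D3(BJ)/def2-SVP, 7.7 eV, is larger than the gap from the HOMO of partner A to the LUMO of partner B at B3LYP-D3(BJ)/def2-SVP, 4.1 eV.

Now energies, and they need their convention too: the level is ωB97M-V/def2-TZVP//B3LYP-D3(BJ)/def2-SVP in the gas phase and the energies are given in electronic energy, unless something else is named; a barrier is counted from the separated molecules. I begin with the whole reaction, for which the calculation finds a -32.7 kcal/mol reaction energy in electronic energy between the separate, relaxed molecules of the two sides at ωB97M-V/def2-TZVP//B3LYP-D3(BJ)/def2-SVP in the gas phase. Then I take the climb apart at the level of the geometry: the 16.8 kcal/mol of electronic energy to distort partner A, the 9.7 kcal/mol of electronic energy to distort partner B and the electronic interaction energy of -17.8 kcal/mol between them add up to the barrier of 8.7 kcal/mol in electronic energy above the separated molecules at B3LYP-D3(BJ)/def2-SVP in the gas phase. The split between the partners is plain: the electronic distortion energy of partner A at B3LYP-D3(BJ)/def2-SVP in the gas phase, 16.8 kcal/mol, is larger than that of partner B, 9.7 kcal/mol.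

The final item is the barrier at the reference level. The saddle point stands at a barrier in electronic energy above the separated molecules at ωB97M-V/def2-TZVP//B3LYP-D3(BJ)/def2-SVP in the gas phase that comes to 14.1 kcal/mol. Set against that number, the blind forecast of 16.5 kcal/mol for the barrier in electronic energy above the separated molecules at ωB97M-V/def2-TZVP//B3LYP-D3(BJ)/def2-SVP in the gas phase lies 2.4 kcal/mol over the calculated value.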